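What a forecaster had in hand for this case was limited to the structures, the bonds that change, the level, the medium and the question asked. No length, charge, orbital energy or barrier from the calculation was in view. The step as drawn reads `[CH:6]#[N+:1][NH-:7].C[C:5]#[C:2]c1ccccc1F>>C[c:5]1[cH:6][n:1][nH:7][c:2]1-c1ccccc1F`. As drawn, from left to right, this step is a 1,3-dipolar cycloaddition of a nitrile imine to an alkyne. Partner A is `[CH:6]#[N+:1][NH-:7]`, which bears N1, C6 and N7, and partner B is `C[C:5]#[C:2]c1ccccc1F`, which bears C2 and C5.

The drawing alone shows a good deal. In partner A, C6 is a terminal carbon with one hydrogen, joined to N1 by a triple bond. N1 carries the positive formal charge and is bonded to N7, which holds one hydrogen and the negative formal charge. In partner B, C5 and C2 are joined by a triple bond, C5 bears the methyl group and C2 bears the ortho-fluorophenyl group. The new bonds C6-C5 and N7-C2 form in this step. The product `Cc1cn[nH]c1-c1ccccc1F` holds a ring of five atoms.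

From these structures the forecaster reasoned toward three things. It argued that substituents at both ends of the alkyne would add to the barrier. It also thought that an aryl group twisted by the ortho fluorine would add to the barrier. The forecaster expected C6-C5 to be the shorter of the two forming bonds at the transition state. It reasoned that N7-C2 would stay longer because the nitrogen end would be the weaker nucleophile at C2. It further reasoned that the aryl group on C2 would resist the approach. The forecaster expected a strongly exothermic step, and it inferred an early transition state with both forming bonds still long.

Here the level is PBE0-D3(BJ)/def2-TZVP//B3LYP-D3(BJ)/def2-SVP in the gas phase, energies are told in electronic energy and a barrier is measured from the complex of the two partners, save where something else is named. Charges are IAO charges and bond orders are Wiberg bond orders in the IAO basis, at B3LYP-D3(BJ)/def2-SVP.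

The geometry comes first, since the two contacts define the saddle point. The optimised transition state has C6-C5 measuring 2.33 Å at the transition state; the forecast of 2.20 Å for C6-C5 was 0.13 Å too short, which counts as a hit. At the nitrogen-carbon contact the structure shows N7-C2 measuring 2.47 Å. The forecast of 2.50 Å for N7-C2 was 0.03 Å too long, which counts as a hit. The finished ring has C6-C5 measuring 1.42 Å at the product end of the path and N7-C2 measuring 1.37 Å.

How far have the two new bonds come at that geometry? The computed structure carries a C6-C5 bond order of 0.23 at the transition state and an N7-C2 bond order of 0.18. C6-C5 stands at 17% of its change in bond order, and N7-C2 stands at 14% of its change in bond order. On average the two forming bonds stand at 16% of their change in bond order. On the position of the saddle point along the path, the blind forecast that the transition state would be early holds: this is an early transition state. At the transition state, C6-C5 and N7-C2 are about equally far along, with a synchronicity of 0.91 at the transition state. Along the path the bonds change in one stage.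

The bonds already present in the partners belong to the same account. The calculation assigns an N1-N7 bond order of 1.50 at the transition state, a C6-N1 bond order of 2.15 and a C5-C2 bond order of 2.50.

Charge has moved between the two molecules by this point: partner A has given up 0.05 e of charge at the transition state, and partner B has taken up 0.05 e of charge at the transition state. Two frontier-orbital pairings can be compared here, and the gap from the HOMO of partner A to the LUMO of partner B at B3LYP-D3(BJ)/def2-SVP, 5.5 eV, and the gap from the HOMO of partner B to the LUMO of partner A at B3LYP-D3(BJ)/def2-SVP, 5.6 eV, are about the same.

What does it cost to bring the partners into these shapes? On that question, the electronic distortion energy of partner A at B3LYP-D3(BJ)/def2-SVP in the gas phase, 9.9 kcal/mol, and that of partner B, 9.1 kcal/mol, are about the same. The energy of the saddle point can then be assembled from its parts: the 9.9 kcal/mol of electronic energy to distort partner A, the 9.1 kcal/mol of electronic energy to distort partner B and the electronic interaction energy of -11.2 kcal/mol between them add up to the barrier of 7.8 kcal/mol in electronic energy above the separated molecules at B3LYP-D3(BJ)/def2-SVP in the gas phase.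

Two energies of the whole step remain. Between its two ends the step carries a -105.3 kcal/mol reaction energy at PBE0-D3(BJ)/def2-TZVP//B3LYP-D3(BJ)/def2-SVP in the gas phase, in electronic energy, between the minima at the two ends of the path. For the climb from the complex to the saddle point, the calculation arrives at a 13.9 kcal/mol barrier at PBE0-D3(BJ)/def2-TZVP//B3LYP-D3(BJ)/def2-SVP in the gas phase, in electronic energy, above the complex of the two partners; the blind forecast of 14.0 kcal/mol for the barrier in electronic energy above the complex of the two partners at PBE0-D3(BJ)/def2-TZVP//B3LYP-D3(BJ)/def2-SVP in the gas phase was 0.1 kcal/mol too high, which counts as a hit.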